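`CO[C:6](C)=[C:3]=O.FC(F)[CH:7]=[O:5]>>CO[C@@:6]1(C)[C:3](=O)[O:5][C@@H:7]1C(F)F`

`CO[C:6](C)=[C:3]=O.CCC[CH:7]=[O:5]>>CCC[C@H:7]1[C@:6](C)(OC)[C:3](=O)[O:5]1`

As drawn, from left to right, either reaction is a [2+2] cycloaddition of a ketene with a carbonyl compound to a beta-lactone.

The difluoromethyl member and the propyl member start from one and the same ketene, `CO[C:6](C)=[C:3]=O`. Its central carbon, C3, carries the ketene oxygen by a double bond and is double-bonded to C6, and C6 bears a methoxy group and a methyl group. The partner of the ketene is an aldehyde in each case: difluoroacetaldehyde, `[O:5]=[CH:7]C(F)F`, in the difluoromethyl member and butanal, `CCC[CH:7]=[O:5]`, in the propyl member. The carbonyl group of the aldehyde is C7 double-bonded to O5, and C7 also carries one hydrogen. In both members C6-C7 forms and C3-O5 forms, and no bond breaks. C6-C3 drops to a single bond, and C7-O5 drops to a single bond. The one group that is changed stands directly on C7, an atom of the new bond C6-C7: a difluoromethyl group in the difluoromethyl member, a propyl group in the propyl member. Each product is a beta-lactone with a four-membered ring. This ring runs through C6, C3, O5 and C7; C3 is the lactone carbonyl carbon, and C6 and C7 are drawn as stereocentres.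

No structure is optimised anew in the solvent model: the geometries are the gas-phase ones; either member's barrier starts from the separated molecules; a gap is called only where it is larger than 1.0 kcal/mol; all barriers here are electronic energies from one level, B3LYP-D3(BJ)/def2-SVP.

In the gas phase the barrier is 8.7 kcal/mol for the difluoromethyl member and 10.9 kcal/mol for the propyl member: the difluoromethyl member has the lower one, by 2.2 kcal/mol.

For the difluoromethyl member the barrier in a conductor-like polarizable continuum model of toluene is 9.2 kcal/mol, for the propyl member it is 11.6 kcal/mol; the difluoromethyl member's is the lower by 2.4 kcal/mol.

Set against the gas phase, the conductor-like model of toluene moves the difluoromethyl member's barrier by +0.5 kcal/mol and the propyl member's by +0.7 kcal/mol; the gap between the two, counted as the propyl member's barrier less the difluoromethyl member's, changes from +2.2 kcal/mol to +2.4 kcal/mol, by 0.2 kcal/mol.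

Over 458 counted pairs, made of 356 reactions of this class, barriers move by 0.5 kcal/mol in the median, gaps by 0.3 kcal/mol, each taken without its sign; in eight of ten pairs the gap moves by 0.7 kcal/mol at most; of the 335 pairs whose gap is called in the gas phase, the order is kept in the conductor-like model of toluene by 318, turned round by none and too close to call for 17; the count holds this pair too.

As for a further pair of this class, the gap in the gas phase stands for the gap in the conductor-like model of toluene, give or take 0.7 kcal/mol in eight cases of ten; the barriers themselves move somewhat further: 0.5 kcal/mol in the median against 0.3 kcal/mol, less than twice as far; none of these numbers says how accurate the continuum model is.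

For this pair the gap's move is 0.2 kcal/mol: within the 0.7 kcal/mol of eight in ten; the pair's order holds: the difluoromethyl member has the lower barrier in the gas phase and in the conductor-like model of toluene.

How often such an estimate holds was counted on some computed cases of the class; for further cases it may hold less often.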